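Let us begin with nothing on the board but the two structures, left and right: `C[C:5](=O)[N:6](C)/[C:9](C)=[N:7]/c1cccc(C#N)c1>>C[C:5](=O)[N:7](c1cccc(C#N)c1)/[C:9](C)=[N:6]/C`. The step drawn here, read from left to right, is a 1,3-shift of an acyl group between the two nitrogens of an amidine. The forecaster thought that the acetyl carbon would have to get from one nitrogen of the amidine to the other.

Before we follow that thought, we read the drawing together. On the left C5 carries the methyl of the acetyl group, its oxygen and N6. N6 also carries a methyl group and is bonded to C9, and C9 carries a further methyl group and a double bond to N7. N7 carries the aryl ring, with the cyano group in the meta position. On the right C5 stands on N7 beside the aryl ring, and the double bond runs from C9 to N6, which keeps its methyl group. So C5-N7 forms and C5-N6 breaks, N6-C9 rises to a double bond and C9-N7 drops to a single bond.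

The forecaster pictured one direct route, with C5 bound to both nitrogens at once in a tight cyclic transition state. The forecaster reasoned that this geometry would be costly, and that losing the amide character at N6 would add to the cost. It argued that the cyano group would pull electron density through the ring and leave N7 a weaker nucleophile, and that this should push the barrier up further. The forecaster reasoned that the acetyl group would be moving from a richer to a poorer nitrogen, so the step should be roughly thermoneutral or slightly uphill. That should place the transition state near the middle of the path. The forecaster expected C5-N6 to stretch from its amide value at that point. The weak nucleophile should also delay bond formation at N7, so the forecaster expected the forming bond to stand a little longer than the breaking one.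

With that on the board we turn to the calculation and take the two bonds at C5 one at a time. The bond that breaks comes up now. The path opens with C5-N6 measuring 1.42 Å at the reactant end of the path, and next comes C5-N6 measuring 1.76 Å at the transition state. The forecast of 1.92 Å for C5-N6 came out 0.16 Å too long. Now the new bond, and here we read the path from its other end. Coming back from the far side we meet C5-N7 measuring 1.40 Å at the product end of the path, and next comes C5-N7 measuring 1.70 Å at the transition state. As for the forming partner, the forecast of 1.98 Å for C5-N7 came out 0.28 Å too long. Set side by side, C5-N6 at the transition state, 1.76 Å, is longer than C5-N7, 1.70 Å. The guess that the forming bond would stand a little longer than the breaking one does not hold.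

Lengths are one measure, and we want a second one beside them. By bond order is meant the Wiberg bond order in the IAO basis, by charge the IAO charge, at B3LYP-D3(BJ)/def2-SVP. The two bonds at C5 show a bond order of 0.60 for C5-N7 at the transition state and a bond order of 0.54 for C5-N6. Within the amidine we have a bond order of 1.49 for N6-C9 and a bond order of 1.31 for C9-N7. Progress along each change is the next thing to ask about. C5-N7 stands at 53% of its change in bond order, and C5-N6 stands at 51% of its change in bond order. On average the two forming and breaking bonds stand at 52% of their change in bond order. C5-N7 and C5-N6 are about equally far along at the transition state. Where on the path does this structure lie? The blind forecast that the transition state would be central holds: the transition state is central.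

Charges are the next thing on the board, each one read from the reactant end onward. On the aryl side we have a charge of -0.32 e on N7 at the reactant end of the path, and next comes a charge of -0.22 e on N7 at the transition state. On the methyl side we have a charge of -0.17 e on N6 at the reactant end of the path, and then a charge of -0.22 e on N6 at the transition state. The acetyl carbon has a charge of 0.43 e on C5 at the reactant end of the path, and then a charge of 0.45 e on C5 at the transition state.

That leaves the energy of the whole step, and we fix our terms for it. Barriers are counted from the minimum at the reactant end of the path; unless something else is named they are given in free energy (harmonic, 1 atm), in the gas phase, at ωB97X-D/def2-SVP//B3LYP-D3(BJ)/def2-SVP. The step as drawn comes with a reaction energy of 4.2 kcal/mol in free energy (harmonic, 1 atm) between the minima at the two ends of the path at ωB97X-D/def2-SVP//B3LYP-D3(BJ)/def2-SVP in the gas phase. What happens to the climb when a continuum surrounds the molecule? Going from the gas phase to a conductor-like polarizable continuum model of toluene at B3LYP-D3(BJ)/def2-SVP, in electronic energy, lowers the barrier, counted from the reactant at its lowest located minimum, by 1.5 kcal/mol. The second medium on our list comes next. Going from the gas phase to a conductor-like polarizable continuum model of acetonitrile at B3LYP-D3(BJ)/def2-SVP, in electronic energy, lowers the barrier, counted from the reactant at its lowest located minimum, by 2.8 kcal/mol. Last comes the barrier itself, which we read across the levels. Keeping the structures of the saddle point and of the minima on both sides as B3LYP-D3(BJ)/def2-SVP gave them, the barrier in free energy (harmonic, 1 atm) above the minimum at the reactant end of the path in the gas phase is 27.6 kcal/mol at B3LYP-D3(BJ)/def2-SVP, 30.1 kcal/mol at M06-2X/def2-TZVP, 26.0 kcal/mol at PBE0-D3(BJ)/def2-TZVP, 28.0 kcal/mol at ωB97X-D/6-311+G(d,p) and 27.8 kcal/mol at ωB97X-D/def2-SVP. The blind forecast of 30.0 kcal/mol for the barrier in free energy (harmonic, 1 atm) above the minimum at the reactant end of the path at ωB97X-D/def2-SVP//B3LYP-D3(BJ)/def2-SVP in the gas phase came out 2.2 kcal/mol too high.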